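The question is how high the barrier of the step `C[B:1](C)[CH2:4][C:7](c1ccncc1)=[O:6]>>C[B:1](C)[O:6][C:7](c1ccncc1)=[CH2:4]` stands, how long B1-O6 and B1-C4 are at the transition state, and where on the path that transition state lies.

The forecaster could see the structures, the bonds that change and what was asked, and it could see no number from the calculation. The drawing shows B1 carrying two methyl groups and bonded to the methylene carbon C4. C4 is bonded to the carbonyl carbon C7, and C7 carries a pyridine ring and the double bond to O6. In the product, B1 is bonded to O6 and C4 is the methylene end of a double bond to C7. So B1-O6 forms and B1-C4 breaks, while C4-C7 rises to a double bond and C7-O6 drops to a single bond. As drawn, from left to right, this step is a 1,3-shift of boron from carbon to oxygen in an alpha-boryl ketone.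

The forecaster reasoned that the empty p orbital on boron would make that atom strongly electrophilic. It reasoned that the carbonyl oxygen with its lone pairs would be the nucleophile able to reach it. The forecaster pictured a four-membered cyclic arrangement in which the oxygen lone pair would donate into boron and the bond from boron to C4 would stretch. The forecaster expected electron density to flow from the breaking bond into the carbon-carbon pi system. The forecaster argued that a boron-oxygen bond would be far stronger than a boron-carbon bond, and it thought the driving force would therefore be large. The forecaster thought the pyridine ring would slightly slow the onset of donation. It also thought the ring would stabilize the partial negative charge developing on C4, and it judged that the two effects would largely cancel. The forecaster concluded that the barrier would be low.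

For the geometry, the forecaster reasoned that a strongly exothermic step should have a transition state resembling the reactant. It expected the bond from boron to C4 to be only moderately stretched beyond its normal length. It expected the bond from boron to oxygen to be still long and clearly short of the covalent bond of the product. The forecaster concluded that the transition state would be early.

The answer now turns to the calculation. For every energy below, barriers are counted from the minimum at the reactant end of the path; unless something else is named they are given in electronic energy with zero-point energy, in the gas phase, at ωB97M-V/def2-TZVP//B3LYP-D3(BJ)/def2-SVP. The path runs in one stage. The balance of the step comes to a reaction energy of -17.8 kcal/mol in electronic energy with zero-point energy between the minima at the two ends of the path at ωB97M-V/def2-TZVP//B3LYP-D3(BJ)/def2-SVP in the gas phase. To get there, the molecule passes over a 7.8 kcal/mol barrier in electronic energy with zero-point energy above the minimum at the reactant end of the path at ωB97M-V/def2-TZVP//B3LYP-D3(BJ)/def2-SVP in the gas phase. The blind forecast of 11.0 kcal/mol for the barrier in electronic energy with zero-point energy above the minimum at the reactant end of the path at ωB97M-V/def2-TZVP//B3LYP-D3(BJ)/def2-SVP in the gas phase came out 3.2 kcal/mol too high.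

Next come the two bonds at boron. The calculation has the bond that breaks as B1-C4 measuring 1.60 Å at the reactant end of the path and as B1-C4 measuring 1.88 Å at the transition state. The forecast of 1.88 Å for B1-C4 came out exactly right, which counts as a hit. The bond that forms appears as B1-O6 measuring 1.38 Å at the product end of the path and as B1-O6 measuring 1.58 Å at the transition state. The forecast of 1.82 Å for B1-O6 came out 0.24 Å too long.

The look of the transition state needs a measure of its own: charges are IAO charges and bond orders are Wiberg bond orders in the IAO basis, at B3LYP-D3(BJ)/def2-SVP. The bonds at boron stand at B1-O6 with a bond order of 0.71 at the transition state and B1-C4 with a bond order of 0.56. Between C4 and O6 the same structure carries C4-C7 with a bond order of 1.30 and C7-O6 with a bond order of 1.34. On boron the computed values are B1 with a charge of 0.37 e at the reactant end of the path and B1 with a charge of 0.33 e at the transition state. On the oxygen they are O6 with a charge of -0.40 e at the reactant end of the path and O6 with a charge of -0.36 e at the transition state. Set against the two ends of the path, B1-O6 has made 58% of its change in bond order, and B1-C4 has made 42% of its change in bond order. B1-O6 is further along than B1-C4 at the transition state. On average the two forming and breaking bonds stand at 50% of their change in bond order at the transition state. The blind forecast that the transition state would be early does not hold: the transition state is central.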